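The bonds at stake carry their labels in `CC(C)=[C:1]1[O:7][C:6](=O)[C@H:9]1c1ccoc1>>CC(C)=[C:1]=[O:7].O=[C:6]=[CH:9]c1ccoc1`: C9-C1 and C6-O7 break, while C9-C6 rises to a double bond and O7-C1 rises to a double bond. As drawn, from left to right, this step is a [2+2] cycloreversion of a 4-alkylidene beta-lactone to two ketenes. The reactant `CC(C)=[C:1]1[O:7][C:6](=O)[C@H:9]1c1ccoc1` contains a four-membered ring of C1, O7, C6 and C9, in which O7 links C1 to C6 and C9 joins C6 back to C1. C6 is the carbonyl carbon of the ring, doubly bonded to an exocyclic oxygen. C1 carries an exocyclic double bond to a carbon bearing two methyl groups. C9 is the one stereocentre of the reactant, with a hydrogen and a furan ring as its substituents; the furan is attached through a carbon one atom removed from its oxygen. C1 and O7 make up the ketene `CC(C)=[C:1]=[O:7]`, where C1 is doubly bonded to O7 and to the carbon with the two methyl groups. C6 and C9 make up the ketene `O=[C:6]=[CH:9]c1ccoc1`, where C6 stands between its oxygen and C9, and C9 bears the hydrogen and the furan ring. Every barrier here is an electronic energy at B3LYP-D3(BJ)/def2-SVP; as its zero a barrier has the reactant at its lowest located minimum; a solvent model enters by single points alone, on the geometries optimised in the gas phase. The barrier of this step is 52.0 kcal/mol in the gas phase, 50.4 kcal/mol in a conductor-like polarizable continuum model of toluene; the shift with the change of medium is -1.6 kcal/mol. Among the steps counted for the class, 55 in all, the barrier shifts by a median of -2.5 kcal/mol, in eight of ten steps by -3.6 kcal/mol to -1.5 kcal/mol; this step, itself counted, lies within that span. Where a further step of this class comes in, take 2.5 kcal/mol off its barrier in the gas phase to estimate the one in the conductor-like model of toluene, in most cases within 1.1 kcal/mol, the farthest that the span runs from its median; the margin is on the shift alone, not on how true the continuum model is. With this step's own numbers the rule reads 52.0 kcal/mol less 2.5 kcal/mol, or 49.5 kcal/mol, beside 50.4 kcal/mol computed in the conductor-like model of toluene, a distance of 0.9 kcal/mol, inside the margin; had nothing been taken off, 1.6 kcal/mol would lie between the two.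

How often such an estimate holds was counted on some computed cases of the class; for further cases it may hold less often.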